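The fused core keeps its phenyl ring and both hydroxyl groups, the far piperazine keeps its ethyl carbamate, and every bond stays in place on both sides of the step. On the whiteboard we draw the whole molecule: `CCOC(=O)N1CCN(Cc2c(O)c([CH2:4][N:8]3[CH2:3][CH2:1][N:6]([C:5](OCC)=[O:9])[CH2:2][CH2:7]3)c3oc(-c4ccccc4)cc(=O)c3c2O)CC1`

We follow the moving atoms in order, C2-C7-N8-C3-C1-N6, with N6 closing back onto C2. The ethyl carbamate hangs from N6 through C5, and the methylene C4 ties N8 to the aromatic core. What happens here is a piperazine ring leaving its chair. C4 on N8 is equatorial in the starting chair.

The forecaster, seeing only the drawing, starts from the unlike nitrogens: N6 carries the carbamate, sits nearly flat with its lone pair delocalised into C5-O9, and already flattens one end of the chair, which ought to make twisting about C1-N6 and C2-N6 somewhat cheaper than in a saturated ring. It then limits that relief, reasoning that the carbamate must stay conjugated and that C5 must avoid clashes with C1 and C2, leaving a modest saving on the cyclohexane-like cost. At N8, still pyramidal, it places the lone pair axial and supposes that it accepts a hydrogen bond from the adjacent phenolic hydroxyl, a strong anchor in the isolated molecule. It judges that the flexible link through C4 can follow the lone pair, leaving that bond stretched and partly kept rather than lost, at a small added cost to barrier and product. It pictures the top as a half-chair with eclipsed ring bonds around C3-C1 and C2-C7. It takes the twist-boat for a true shallow minimum, lifted above the chair by torsional strain and lost staggering.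

Now we turn to the calculation. All of this is for the gas phase, in electronic energy, with barriers taken from the minimum where the turn starts. OrbMol v2, a neural network potential taught on ωB97M-V/def2-TZVPD results, gave the structures and energies; only one starting conformer was followed. From the chair the ring goes over to a twist-boat. The path takes a climb of 7.8 kcal/mol to the saddle point. On the barrier the forecaster said 10.5 kcal/mol, which is 2.7 kcal/mol too high. At the top the total pucker of the ring comes to 0.62 Å; it is 0.56 Å in the chair and 0.73 Å in the twist-boat. The angle sum at N6 moves from about 360° through 360° at the top to about 360°. The tilt about N6-C5, counted from flat, is about 0° at the top. The second minimum sits 6.2 kcal/mol above the first. The guess for end minus start, 5.5 kcal/mol, lay 0.7 kcal/mol too low. We then read off 1.6 kcal/mol for the reverse step. Other ways out of this chair, and the other chair, were not computed.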